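Picture what the forecaster had to work with: the drawn reactant `C[C:2](C)=[CH:7][CH:6]=[O:5]`, the drawn product `C[C:2]1(C)[O:5][CH:6]=[CH:7]1`, and the list of bonds that change. What was hidden? Every computed number. So let us read the drawings ourselves for a moment. In the reactant C2 carries two methyl groups and is double-bonded to C7. C7 is single-bonded to C6, and C6 is the aldehyde carbon, double-bonded to O5. In the product C2-O5 is a new bond. C2-C7 drops to a single bond, C6-C7 rises to a double bond, and C6-O5 drops to a single bond. The product is a ring of four atoms, three carbons and one oxygen.

How did the forecaster reason from there? It reasoned that the product side should be much the poorer one in energy. The forecaster argued that the open chain has its two double bonds in conjugation, and that the ring would give up a strong carbonyl pi bond for a weaker sigma bond. The two methyl groups were expected to help only a little. From a markedly uphill step the forecaster inferred a late transition state, and it pictured a ring that would be nearly closed there, with the oxygen close to C2. The barrier, the forecaster thought, should exceed the reaction energy by an added cost for twisting the conjugated system and bringing the oxygen onto the substituted carbon.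

The RGD1 data set gives the saddle point and the energies: electronic energies at B3LYP-D3/TZVP in the gas phase, each side as the set optimised it. Ours, on the set's geometries, are the bond orders (Wiberg, IAO basis) and the IAO charges, at B3LYP-D3(BJ)/def2-SVP. The set assigned the saddle point to this reaction with a trained classifier, and it reports no path followed from it at a DFT level.

Where do you look now? At the new bond. The optimised saddle point, whose reacting atoms form a ring of four, has a C2-O5 distance of 2.07 Å at the transition state. On that distance: the forecast of 2.02 Å for C2-O5 came out 0.05 Å too short, which counts as a hit.

How strong is the contact there? The bond orders show C2-O5 with a bond order of 0.43. Around the ring you find C2-C7 with a bond order of 1.19, C6-C7 with a bond order of 1.53 and C6-O5 with a bond order of 1.38. As a share of the whole change, C2-O5 has made 45% of its change in bond order. That brings you to the question of where the saddle point stands between the two sides, and here the blind forecast that the transition state would be late does not hold: the transition state is central.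

Now the energies. Between the two drawn molecules the calculation finds a 28.8 kcal/mol reaction energy. For the way back, opening the ring again, you have a 22.0 kcal/mol reverse barrier above the product. And how high is the forward climb? The ring closure has a barrier of 50.8 kcal/mol above the reactant. The blind forecast of 42.0 kcal/mol for the barrier came out 8.8 kcal/mol too low.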